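`CC(C)(C)OC[C@@:1]1(F)[N:7]=[N:6]1`

Here are the bonds to watch, C1-N7 and C1-N6, in the reaction as drawn: `CC(C)(C)OC[C@@:1]1(F)[N:7]=[N:6]1>>CC(C)(C)OC[C:1]F.[N:7]#[N:6]`. As drawn, from left to right, this step is a loss of dinitrogen from a diazirine to a carbene. What do you have on the left? The reactant `CC(C)(C)OC[C:1]1(F)[N:7]=[N:6]1` is one molecule with a three-membered ring of one carbon and two nitrogen atoms. In that ring, C1 carries a single bond to each of N7 and N6, and N7-N6 is drawn double. What else sits at C1? You find a fluorine atom and a methylene carbon, and that methylene is bonded to an ether oxygen, which bears a tert-butyl group. What do you have on the right? Two separate molecules. One is `CC(C)(C)OC[C:1]F`, where C1 has two neighbours, the fluorine atom and the methylene carbon, and the carbene centre carries no hydrogen. The other is dinitrogen, `[N:7]#[N:6]`, made of N7 and N6 with a triple bond between them. Which bonds are gone? C1-N7 and C1-N6 both break. Which bonds are new? Between atoms that were apart on the left you find none: N7 and N6 were already bonded, and the drawing gives them a triple bond in place of a double one. All energies are electronic energies in the gas phase; by reaction energy is meant the difference between the separate, relaxed molecules of the two sides; only the level of the energy changes: the geometries are those of B3LYP-D3(BJ)/def2-SVP. This step's reaction energy reads 14.0 kcal/mol at B3LYP-D3(BJ)/def2-SVP and 5.8 kcal/mol at B3LYP-D3(BJ)/def2-TZVP; the shift is -8.2 kcal/mol. For this class (107 counted steps), the median shift is -7.9 kcal/mol and eight of ten fall between -8.5 kcal/mol and -7.2 kcal/mol; this step, one of those counted, lies inside that span. Given a further step of the class, the class's rule gives its reaction energy at B3LYP-D3(BJ)/def2-TZVP as the one at B3LYP-D3(BJ)/def2-SVP less 7.9 kcal/mol, usually to within 0.7 kcal/mol, that span's farthest reach from its median; the margin tells how well the one level can stand in for the other in this class, not how accurate either is. Worked on this step, 14.0 kcal/mol less 7.9 kcal/mol makes 6.1 kcal/mol, against 5.8 kcal/mol at B3LYP-D3(BJ)/def2-TZVP; the difference, 0.3 kcal/mol, is inside the margin.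

How often such an estimate holds was counted on some computed cases of the class; for further cases it may hold less often.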